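Bonds to make in `C/[CH:5]=[N+:4](/C)[O-:6].COC(=O)[C:3]#[N:7]>>COC(=O)[C:3]1=[N:7][C@H:5](C)[N:4](C)[O:6]1`: two form, C5-N7 and O6-C3, and nothing breaks outright. One molecule is a nitrone. Its carbon C5 carries a hydrogen and a methyl group and is double-bonded to N4. N4 carries a second methyl group and a formal plus charge, and the oxygen O6 on N4 carries a formal minus charge. The other molecule is methyl cyanoformate, a nitrile: C3 bears the methyl ester group directly and is triple-bonded to the terminal nitrogen N7. Note for later: the nitrone's two ends, C5 and O6, are what get joined to the two ends of the nitrile, with carbon C5 going to nitrogen N7 and oxygen O6 going to carbon C3. C5-N7 forms on one side and O6-C3 forms on the other, in the same step. Along the way C5-N4 drops to a single bond, and N7-C3 goes from triple to double. New in the product is a ring of five atoms, made of C3, N7, C5, N4 and O6, with no formal charges left and with C5 now a stereocentre.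

We have computed 32 reactions of this reaction's class ourselves and counted them into a card (the numbers of one class's reactions, counted together); as drawn, each of them is a 1,3-dipolar cycloaddition of a nitrone to a nitrile; without exception they pair a nitrone with a cyanoformate ester, a carbamoyl cyanide, a sulfonyl cyanide or an N,N-disubstituted cyanamide. The level is ωB97M-V/def2-TZVP//B3LYP-D3(BJ)/def2-SVP in the gas phase, the energies are electronic, and a barrier counts from the separated molecules. Half of the card's barriers lie under 7.8 kcal/mol, half over it; the middle eight tenths reach from 3.2 kcal/mol to 12.9 kcal/mol. Estimating each member by the median of all the others gives a mean absolute error of 3.6 kcal/mol, and 19% of the members come out within two kcal/mol. The estimate for this reaction is 7.4 kcal/mol: the median of the members beside it. Computed, this reaction's barrier comes to 8.7 kcal/mol. Of the card's barriers eight in ten fill a range, and this one lies inside it. The estimate stands 1.3 kcal/mol too low, which is smaller than the 3.6 kcal/mol that the card errs by on the mean. At the saddle point, eight of ten of the card's reactions show C5-N7 at 1.98 Å to 2.14 Å; estimate 2.07 Å, calculation 2.03 Å; eight of ten of the card's reactions show O6-C3 at 1.76 Å to 1.98 Å; estimate 1.82 Å, calculation 1.87 Å.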